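Start with the isopropyl member as drawn: `CC(C)[C:8]#[N+:5][CH-:1][CH:4]=[C:10](C)[CH3:2]>>CC(C)/[CH:8]=[N:5]/[CH:1]=[CH:4]\[C:10](C)=[CH2:2]`. C8 carries the isopropyl group and is triple-bonded to N5, which has the formal plus charge. N5 is joined to C1, which has the formal minus charge. C1 leads on to C4, and C4 is double-bonded to C10. C10 carries two methyl groups, and C2 is the carbon of one of them.

All twelve members share this reaction. H2 moves from C2 to C8, so H2-C8 forms and H2-C2 breaks in the same step. In the product `[CH2:2]=[C:10](C)/[CH:4]=[CH:1]\[N:5]=[CH:8]\C(C)C`, C2-C10 rises to a double bond, C10-C4 drops to a single bond, C4-C1 rises to a double bond and N5-C8 drops from a triple to a double bond.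

Only the group on C8 varies, and it sits directly on the carbon that takes up H2. Two members have a branched carbon group there, isopropyl and tert-butyl. Two have a methylene next to C8 that leads on to a methoxy or an ester group: `COC[C:8]#[N+:5][CH-:1][CH:4]=[C:10](C)[CH3:2]` and `COC(=O)C[C:8]#[N+:5][CH-:1][CH:4]=[C:10](C)[CH3:2]`. The trifluoromethyl member `C[C:10]([CH3:2])=[CH:4][CH-:1][N+:5]#[C:8]C(F)(F)F` has a carbon bearing three fluorines. The cyano member `C[C:10]([CH3:2])=[CH:4][CH-:1][N+:5]#[C:8]C#N` has a second triple bond right beside C8. The other six have a ring on C8, from plain phenyl to `CC(C)=C[CH-][N+]#Cc1c(F)c(F)c(F)c(F)c1F`, and two of these rings hold a nitrogen or an oxygen.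

How high is the climb for H2, and does the group on C8 change it? For the energies that come next, the level is ωB97M-V/def2-TZVP//B3LYP-D3(BJ)/def2-SVP in the gas phase, the energies are given in electronic energy and a barrier is counted from the reactant at its lowest located minimum, unless something else is named. Begin with the two branched groups: the barrier in electronic energy above the reactant at its lowest located minimum at ωB97M-V/def2-TZVP//B3LYP-D3(BJ)/def2-SVP in the gas phase for the isopropyl member, 15.5 kcal/mol, and that for the tert-butyl member, 15.3 kcal/mol, are about the same. Among the rings, the barrier in electronic energy above the reactant at its lowest located minimum at ωB97M-V/def2-TZVP//B3LYP-D3(BJ)/def2-SVP in the gas phase for the phenyl member, 15.3 kcal/mol, and that for the 3-nitrophenyl member, 15.6 kcal/mol, are about the same. Two further rings form a pair of their own: the barrier in electronic energy above the reactant at its lowest located minimum at ωB97M-V/def2-TZVP//B3LYP-D3(BJ)/def2-SVP in the gas phase for the 2-fluorophenyl member, 15.3 kcal/mol, and that for the pentafluorophenyl member, 15.9 kcal/mol, are about the same. The ester chain goes beside the cyano group: the barrier in electronic energy above the reactant at its lowest located minimum at ωB97M-V/def2-TZVP//B3LYP-D3(BJ)/def2-SVP in the gas phase for the (methoxycarbonyl)methyl member, 16.4 kcal/mol, and that for the cyano member, 16.2 kcal/mol, are about the same. The chain with the methoxy group shows a 16.1 kcal/mol barrier in electronic energy above the reactant at its lowest located minimum at ωB97M-V/def2-TZVP//B3LYP-D3(BJ)/def2-SVP in the gas phase for the methoxymethyl member. The ring with oxygen in it shows a 16.5 kcal/mol barrier in electronic energy above the reactant at its lowest located minimum at ωB97M-V/def2-TZVP//B3LYP-D3(BJ)/def2-SVP in the gas phase for the 2-furyl member. The remaining pair sets a carbon bearing three fluorines against a ring with nitrogen in it: the barrier in electronic energy above the reactant at its lowest located minimum at ωB97M-V/def2-TZVP//B3LYP-D3(BJ)/def2-SVP in the gas phase for the trifluoromethyl member, 18.0 kcal/mol, is higher than that for the 4-pyridyl member, 15.2 kcal/mol. Counting every member, the calculation arrives at a range of 2.8 kcal/mol between the lowest and the highest value of the barrier in electronic energy above the reactant at its lowest located minimum at ωB97M-V/def2-TZVP//B3LYP-D3(BJ)/def2-SVP in the gas phase in the series.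

How far have the two bonds to H2 come at the transition state? The bond orders are of Wiberg's kind, in the IAO basis and the charges are IAO charges, at B3LYP-D3(BJ)/def2-SVP. H2-C8 has made 42% of its change in bond order at the transition state of the phenyl member, while H2-C2 has made 43% of its change in bond order. At the transition state of the phenyl member, H2-C2 and H2-C8 are about equally far along. H2-C8 has made 43% of its change in bond order at the transition state of the trifluoromethyl member, while H2-C2 has made 44% of its change in bond order. Across the series, the transition state is central in all twelve members.

Now the whole move, from reactant to product. The calculation sets down a reaction energy of -24.8 kcal/mol in electronic energy between the reactant and the product, each at its lowest located minimum at ωB97M-V/def2-TZVP//B3LYP-D3(BJ)/def2-SVP in the gas phase for the trifluoromethyl member. A ring with nitrogen in it comes with a reaction energy of -27.9 kcal/mol in electronic energy between the reactant and the product, each at its lowest located minimum at ωB97M-V/def2-TZVP//B3LYP-D3(BJ)/def2-SVP in the gas phase for the 4-pyridyl member. A branched group comes with a reaction energy of -26.8 kcal/mol in electronic energy between the reactant and the product, each at its lowest located minimum at ωB97M-V/def2-TZVP//B3LYP-D3(BJ)/def2-SVP in the gas phase for the isopropyl member. Does the reaction energy go along with the barrier here?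

Among the twelve members, in every pair that differs in both, the lower barrier in electronic energy above the reactant at its lowest located minimum at ωB97M-V/def2-TZVP//B3LYP-D3(BJ)/def2-SVP in the gas phase goes with the lower reaction energy between the reactant and the product, each at its lowest located minimum; in five further pairs the barrier differs though the reaction energy does not.

Now the charge on C8 at the transition state. The calculation places -0.06 e on C8 at the transition state of the trifluoromethyl member, -0.02 e on C8 at the transition state of the cyano member and -0.01 e on C8 at the transition state of the 2-furyl member. Three other cases carry 0.00 e on C8 at the transition state of the pentafluorophenyl member, 0.01 e on C8 at the transition state of the phenyl member and 0.02 e on C8 at the transition state of the tert-butyl member. Does the charge on C8 at the transition state go along with the barrier?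

Among the twelve members, in every pair that differs in both, the lower barrier in electronic energy above the reactant at its lowest located minimum at ωB97M-V/def2-TZVP//B3LYP-D3(BJ)/def2-SVP in the gas phase goes with the more positive charge on C8 at the transition state; in seven further pairs the barrier differs though that charge does not.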